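Exam question: in the step `C1CC([C:10]([CH:3]=[C:1]=[O:8])=[O:9])C1.[CH2:5]=[O:2]>>C1CC([C:10]2=[CH:3][C:1](=[O:8])[O:2][CH2:5][O:9]2)C1`, which groups sit at the reacting atoms, and which bonds are new on the product side? As drawn, from left to right, this step is a [4+2] cycloaddition of an alpha-oxoketene with a carbonyl compound to a 1,3-dioxin-4-one.

A cyclobutyl ring sits on C10, the ketone carbon of `[O:8]=[C:1]=[CH:3][C:10](=[O:9])C1CCC1`, whose oxygen is O9. C3 bears one hydrogen and stands between that ketone and C1, the ketene carbon, whose oxygen is O8. The partner `[CH2:5]=[O:2]` is formaldehyde, with two hydrogens on C5 and with O2 as its oxygen. The product `[O:8]=[C:1]1[CH:3]=[C:10](C2CCC2)[O:9][CH2:5][O:2]1` is one molecule built on a six-membered ring. Two bonds form: O9-C5 joins the ketone oxygen to the formaldehyde carbon, and C1-O2 joins the ketene carbon to the formaldehyde oxygen. No pair of atoms loses its bond outright; the drawn double bonds change instead. O9-C10 drops to a single bond, C3-C1 drops to a single bond, and C5-O2 drops to a single bond. C10-C3 rises to a double bond, and this new double bond lies in the ring. On the product side, C5 is an acetal carbon bonded to both O2 and O9, and C1 with O2 is part of an ester group.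

For both reaction energies the reactant side's energy is taken off the product side's: a difference between the separate, relaxed molecules of the two sides; a single level serves throughout, B3LYP-D3(BJ)/def2-SVP in the gas phase, for geometries and harmonic frequencies too; the class is one in which two molecules become one; 298.15 K, every species an ideal gas at 1 atm. In electronic energy the reaction energy is -36.9 kcal/mol, in free energy -17.3 kcal/mol: this step's correction comes to +19.6 kcal/mol. The entropy term alone comes to +14.8 kcal/mol: the product is one molecule where two moved and turned freely, and that motion is now vibration; the rest of the correction, +4.8 kcal/mol, is zero-point energy and thermal enthalpy. For the 22,021 computed steps of whatever class in which two molecules become one, the largest with 28 non-hydrogen atoms, the corrections have their median at +18.1 kcal/mol; +16.1 kcal/mol to +19.7 kcal/mol holds four in five; without a class to go by, the estimate is the electronic reaction energy plus 18.1 kcal/mol, give or take 2.0 kcal/mol. That margin comes from the classes counted, most of them cycloadditions, and does not hold for every class: many steps that join two molecules add only about 15 kcal/mol. Set apart as this class, 473 counted steps show a median correction of +19.7 kcal/mol, with +18.8 kcal/mol to +20.5 kcal/mol for four in five; this step lies inside that range. The reaction energy in free energy of a further step of this class is estimated by its electronic reaction energy plus 19.7 kcal/mol, the margin being 0.9 kcal/mol (how far that range reaches from its median); neither margin says how accurate a reaction energy is at this level: each measures the spread of the correction. The coarser rule, worked on this step, gives -18.8 kcal/mol where the calculation has -17.3 kcal/mol: 1.5 kcal/mol apart, inside the coarser rule's margin of 2.0 kcal/mol. With the class's median instead, -36.9 kcal/mol plus 19.7 kcal/mol makes -17.2 kcal/mol, 0.1 kcal/mol away from the computed -17.3 kcal/mol, inside the class's margin of 0.9 kcal/mol; the nearer estimate is the class's.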